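The diene `O=[N+]([O-])/[CH:6]=[CH:3]/[CH:9]=[CH2:2]` carries a nitro group on C6, with C3 beside it. Its other end, C2, is a methylene end with C9 beside it. The aldehyde `CC(=O)OC[CH:4]=[O:7]` has an acetoxymethyl group on C4, and O7 is its carbonyl oxygen.

Which atom of the aldehyde goes to which end of the diene? There are two answers, and each closes a ring of six atoms. In the ortho fork, drawn for its exo path as `O=[N+]([O-])/[CH:6]=[CH:3]/[CH:9]=[CH2:2].CC(=O)OC[CH:4]=[O:7]>>CC(=O)OC[C@@H:4]1[C@@H:6]([N+](=O)[O-])[CH:3]=[CH:9][CH2:2][O:7]1`, C6-C4 and C2-O7 form. In the meta fork, drawn for its exo path as `O=[N+]([O-])/[CH:6]=[CH:3]/[CH:9]=[CH2:2].CC(=O)OC[CH:4]=[O:7]>>CC(=O)OC[C@H:4]1[CH2:2][CH:9]=[CH:3][C@H:6]([N+](=O)[O-])[O:7]1`, C2-C4 and C6-O7 form. Each fork comes as an exo path and an endo path, which make the same bonds. On all four paths C4-O7 drops to a single bond. C3-C9 rises to a double bond, while C6-C3 and C9-C2 drop to single bonds.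

What might the barriers do? The forecaster reasoned that the nitro group would drain electron density from C3 and C2 and leave C6 comparatively rich. It reasoned that O7 would then seek C2 and that C4 would pair with C6. That pairing would be the ortho fork. The forecaster thought that the meta fork would be mismatched at both ends. The forecaster judged that both ortho paths would lie below both meta paths. It pictured the acetoxymethyl group as a flexible group with no electronic reward to offer. It expected that the endo form would bring only a penalty, and that exo should lie below endo in both forks. The forecaster expected that the barriers would rise in the order exo ortho, endo ortho, exo meta, endo meta.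

Here the level is ωB97M-V/def2-TZVP//B3LYP-D3(BJ)/def2-SVP in the gas phase, energies are told in electronic energy and a barrier is measured from the separated molecules, save where something else is named. The blind forecast that the barriers would rise in the order the exo ortho path, the endo ortho path, the exo meta path and the endo meta path does not hold: in rising order of the barrier in electronic energy above the separated molecules at ωB97M-V/def2-TZVP//B3LYP-D3(BJ)/def2-SVP in the gas phase: the endo ortho path, 20.6 kcal/mol; the exo ortho path, 22.3 kcal/mol; the exo meta path, 25.7 kcal/mol, and the endo meta path, 26.6 kcal/mol, about the same.

What do the saddle points look like, and how far have the forming bonds come? At each one the reacting atoms form a ring of six atoms. By bond order is meant the Wiberg bond order in the IAO basis, at B3LYP-D3(BJ)/def2-SVP.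

The ortho bonds come in with 2.11 Å for C6-C4 and 1.94 Å for C2-O7 at the transition state of the exo ortho path, and a synchronicity of 0.98 at the transition state of the exo ortho path goes with them. On average the two forming bonds stand at 43% of their change in bond order at the transition state of the exo ortho path. C6-C4 and C2-O7 are about equally far along at the transition state of the exo ortho path.

The meta bonds of the exo form stand at 2.00 Å for C2-C4 and 2.00 Å for C6-O7 at the transition state of the exo meta path, with a synchronicity of 0.82 at the transition state of the exo meta path beside them. On average the two forming bonds stand at 43% of their change in bond order at the transition state of the exo meta path.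

The endo form of the meta fork has 1.96 Å for C2-C4 and 2.04 Å for C6-O7 at the transition state of the endo meta path and a synchronicity of 0.77 at the transition state of the endo meta path. On average the two forming bonds stand at 42% of their change in bond order at the transition state of the endo meta path, and at the transition state of the endo meta path, C2-C4 is further along than C6-O7.

The remaining saddle point, in the ortho fork, carries 2.11 Å for C6-C4 and 1.94 Å for C2-O7 at the transition state of the endo ortho path and a synchronicity of 0.99 at the transition state of the endo ortho path. On average the two forming bonds stand at 43% of their change in bond order at the transition state of the endo ortho path, and C2-O7 and C6-C4 are about equally far along at the transition state of the endo ortho path. The transition state is central in all four paths.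

Now the two ortho paths, which share their bonds and differ in name. The endo ortho path is favoured over the exo ortho path, of the paths computed. In the calculation, the barrier in electronic energy above the separated molecules at ωB97M-V/def2-TZVP//B3LYP-D3(BJ)/def2-SVP in the gas phase of the exo ortho path lies 1.7 kcal/mol above that of the endo ortho path. Across the forks, the barrier in electronic energy above the separated molecules at ωB97M-V/def2-TZVP//B3LYP-D3(BJ)/def2-SVP in the gas phase of the exo meta path lies 5.1 kcal/mol above that of the endo ortho path. For the endo form of the meta fork, the barrier in electronic energy above the separated molecules at ωB97M-V/def2-TZVP//B3LYP-D3(BJ)/def2-SVP in the gas phase of the endo meta path lies 6.0 kcal/mol above that of the endo ortho path.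

Now the products. For the four of them, in rising order of the reaction energy in electronic energy between the separate, relaxed molecules of the two sides at ωB97M-V/def2-TZVP//B3LYP-D3(BJ)/def2-SVP in the gas phase: the exo meta path, -33.4 kcal/mol; the endo meta path, -30.8 kcal/mol; the exo ortho path, -27.4 kcal/mol, and the endo ortho path, -26.5 kcal/mol, about the same.

Does the reaction energy go along with the barrier in these four paths?

Among the four paths, in every pair that differs in both, the lower barrier in electronic energy above the separated molecules at ωB97M-V/def2-TZVP//B3LYP-D3(BJ)/def2-SVP in the gas phase goes with the higher reaction energy between the separate, relaxed molecules of the two sides; in one further pair the barrier differs though the reaction energy does not.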